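Two cyano groups and a furyl group are what catch my eye in this drawing: `N#C[C:2]1=[C:3](C#N)[C@@:1]2(c3ccco3)[CH:4]=[CH:11][C@@H:10]1[CH2:9][CH2:8]2>>N#C[c:2]1[c:3](C#N)[c:1](-c2ccco2)[cH:4][cH:11][cH:10]1.[CH2:9]=[CH2:8]`. As drawn, from left to right, this step is a retro-Diels-Alder loss of an alkene from a bicyclooctadiene to an arene.

The reactant has two bridgehead carbons, C1 and C10, joined by three bridges. One bridge is the double bond between C3 and C2, with a cyano group on each of these carbons; C3 is attached to C1, and C2 is attached to C10. The second bridge is the double bond between C4 and C11, with a hydrogen on each carbon; C4 is attached to C1, and C11 is attached to C10. The third bridge is the saturated pair C8 and C9, two methylene carbons, with C8 on C1 and C9 on C10. C1 carries the furyl group, attached through the ring carbon next to the furan oxygen, and C10 carries a hydrogen.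

Two bonds break, C1-C8 and C10-C9, and both belong to the saturated bridge. Nothing changes inside the furan ring or the cyano groups. C8 and C9 leave as one molecule, ethene, `[CH2:9]=[CH2:8]`, in which C9-C8 rises to a double bond. What remains is `N#C[c:2]1[cH:10][cH:11][cH:4][c:1](-c2ccco2)[c:3]1C#N`, and what is new in it is a benzene ring made of C1, C3, C2, C10, C11 and C4. C1-C3, C1-C4, C2-C10 and C10-C11 gain double-bond character as bonds of that ring, and C3-C2 and C11-C4, drawn as double bonds in the reactant, are now ring bonds too. C1 now bears the furyl group as a ring substituent, C3 and C2 bear their cyano groups on neighbouring ring carbons, and C10, C11 and C4 each bear one hydrogen.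

Gas phase, electronic energies, barriers from the reactant at its lowest located minimum; the geometries come from B3LYP-D3(BJ)/def2-SVP. The barrier of this step: 25.9 kcal/mol at B3LYP-D3(BJ)/def2-SVP; 34.0 kcal/mol at ωB97M-V/def2-TZVP; the move, +8.1 kcal/mol. Its class, 112 steps computed alike, has a median of +6.6 kcal/mol for that change, with eight of ten from +5.8 kcal/mol to +7.9 kcal/mol: this step lies over the upper end of that span. A next step of this class computed alike: its barrier at B3LYP-D3(BJ)/def2-SVP plus the class's median, give or take 1.3 kcal/mol, is what to expect at ωB97M-V/def2-TZVP: it held in eight of ten or more of these steps. For this step the sum is 32.5 kcal/mol and the barrier at ωB97M-V/def2-TZVP 34.0 kcal/mol: 1.5 kcal/mol apart, outside the allowance; taken as it is, the barrier at B3LYP-D3(BJ)/def2-SVP misses that at ωB97M-V/def2-TZVP by 8.1 kcal/mol; this step is one of the 112 steps counted.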